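Look at what is drawn. The diene `F[C:4]([CH:9]=[CH2:1])=[CH2:2]` carries its fluorine on C4, one of the two inner carbons. C4 is bonded to the methylene end C2, and the other inner carbon, C9, is bonded to the methylene end C1. The alkene `CO/[CH:3]=[CH:5]/[N+](=O)[O-]` has a methoxy group on C3 and a nitro group on C5. The two ends of the diene differ, the two ends of the alkene differ, and that opens a fork: C1 and C2 can each pair with either C3 or C5.

On the para paths the new bonds are C1-C5 and C2-C3. On the meta paths the new bonds are C1-C3 and C2-C5. Each pairing has an exo and an endo form: four paths from the same two molecules. The exo para path runs `F[C:4]([CH:9]=[CH2:1])=[CH2:2].CO/[CH:3]=[CH:5]/[N+](=O)[O-]>>CO[C@@H:3]1[CH2:2][C:4](F)=[CH:9][CH2:1][C@H:5]1[N+](=O)[O-]`, and the endo meta path runs `F[C:4]([CH:9]=[CH2:1])=[CH2:2].CO/[CH:3]=[CH:5]/[N+](=O)[O-]>>CO[C@H:3]1[CH2:1][CH:9]=[C:4](F)[CH2:2][C@@H:5]1[N+](=O)[O-]`. The endo para path ends at `CO[C@H:3]1[CH2:2][C:4](F)=[CH:9][CH2:1][C@@H:5]1[N+](=O)[O-]` and the exo meta path at `CO[C@@H:3]1[CH2:1][CH:9]=[C:4](F)[CH2:2][C@H:5]1[N+](=O)[O-]`. Within each pairing the exo and endo products are drawn as mirror images, but the hand drawn is arbitrary: each path gives both enantiomers. Every one of these products is a six-membered ring with the fluorine still on C4. Along the way C9-C4 rises to a double bond, C1-C9 and C4-C2 each drop to a single bond, and C5-C3 drops to a single bond.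

Three questions stand open. How far have the new bonds come at each transition state? How high is each barrier, and does the pairing or the choice of exo and endo carry the gap? What at the transition state goes along with the barrier?

The bond orders are of Wiberg's kind, in the IAO basis and the charges are IAO charges, at B3LYP-D3(BJ)/def2-SVP. Now follow each path up to its transition state. The two forming bonds have made 39% of their change in bond order on average at the transition state of the exo para path, and the same structure has a synchronicity of 0.83 at the transition state of the exo para path. The two forming bonds have made 38% of their change in bond order on average at the transition state of the endo meta path, and that structure has a synchronicity of 0.89 at the transition state of the endo meta path. The two forming bonds have made 38% of their change in bond order on average at the transition state of the endo para path, with a synchronicity of 0.85 at the transition state of the endo para path. The two forming bonds have made 40% of their change in bond order on average at the transition state of the exo meta path, with a synchronicity of 0.89 at the transition state of the exo meta path. The transition state is early in all four paths.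

Now the heights. The level is ωB97M-V/def2-TZVP//B3LYP-D3(BJ)/def2-SVP in the gas phase and the energies are given in electronic energy, unless something else is named; a barrier is counted from the separated molecules. Taking the four paths in turn, the calculation gives a barrier on the exo para path of 22.8 kcal/mol in electronic energy above the separated molecules at ωB97M-V/def2-TZVP//B3LYP-D3(BJ)/def2-SVP in the gas phase. Next comes a barrier on the endo meta path of 25.7 kcal/mol in electronic energy above the separated molecules at ωB97M-V/def2-TZVP//B3LYP-D3(BJ)/def2-SVP in the gas phase. Then comes a barrier on the endo para path of 23.4 kcal/mol in electronic energy above the separated molecules at ωB97M-V/def2-TZVP//B3LYP-D3(BJ)/def2-SVP in the gas phase. Alongside these stands a barrier on the exo meta path of 24.2 kcal/mol in electronic energy above the separated molecules at ωB97M-V/def2-TZVP//B3LYP-D3(BJ)/def2-SVP in the gas phase.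

Set the pairs side by side. Within the para pairing, the barrier in electronic energy above the separated molecules at ωB97M-V/def2-TZVP//B3LYP-D3(BJ)/def2-SVP in the gas phase of the exo para path and that of the endo para path lie 0.6 kcal/mol apart, which counts as about the same. The exo para path and the endo para path lie too close to name a winner. Within the meta pairing, the barrier in electronic energy above the separated molecules at ωB97M-V/def2-TZVP//B3LYP-D3(BJ)/def2-SVP in the gas phase on the endo meta path, 25.7 kcal/mol, is higher than that on the exo meta path, 24.2 kcal/mol. Between the two endo forms, the barrier in electronic energy above the separated molecules at ωB97M-V/def2-TZVP//B3LYP-D3(BJ)/def2-SVP in the gas phase on the endo meta path, 25.7 kcal/mol, is higher than that on the endo para path, 23.4 kcal/mol. Between the two exo forms, going from the exo meta path to the exo para path lowers the barrier in electronic energy above the separated molecules at ωB97M-V/def2-TZVP//B3LYP-D3(BJ)/def2-SVP in the gas phase by 1.4 kcal/mol, from 24.2 kcal/mol to 22.8 kcal/mol. The four paths span a range of 2.9 kcal/mol between the lowest and the highest value of the barrier in electronic energy above the separated molecules at ωB97M-V/def2-TZVP//B3LYP-D3(BJ)/def2-SVP in the gas phase in the series.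

What about the products themselves? In rising order of the reaction energy in electronic energy between the separate, relaxed molecules of the two sides at ωB97M-V/def2-TZVP//B3LYP-D3(BJ)/def2-SVP in the gas phase: the endo para path, -45.0 kcal/mol, and the exo para path, -45.0 kcal/mol, and the endo meta path, -44.6 kcal/mol, and the exo meta path, -44.6 kcal/mol, about the same.

Now the reacting carbons at the transition state, where the four paths can be set side by side. On the alkene carbons, the calculation has a charge of -0.18 e on C5 at the transition state of the exo para path and a charge of 0.10 e on C3. For comparison, there is a charge of 0.09 e on C3 at the transition state of the exo meta path and a charge of -0.16 e on C5. Then the methylene ends of the diene. In rising order of the charge on C1 at the transition state: the endo meta path, -0.26 e, and the exo meta path, -0.26 e, about the same; the endo para path, -0.23 e, and the exo para path, -0.23 e, about the same. In rising order of the charge on C2 at the transition state: the endo para path, -0.32 e, and the exo para path, -0.32 e, about the same; the endo meta path, -0.29 e, and the exo meta path, -0.29 e, about the same.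

Does the charge on C1 at the transition state go along with the barrier?

Among the four paths, in every pair that differs in both, the lower barrier in electronic energy above the separated molecules at ωB97M-V/def2-TZVP//B3LYP-D3(BJ)/def2-SVP in the gas phase goes with the less negative charge on C1 at the transition state; in one further pair the barrier differs though that charge does not.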